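`CC(C)(C)[C:5]1=[CH:3]C[CH:1]=[CH:8]1.FC(F)[CH:4]=[O:2]`

In the ring of the diene a tert-butyl group sits on C5, and C5 is bonded to the reacting carbon C3. The other reacting carbon, C1, bears a hydrogen. A methylene group links C1 and C3. In the aldehyde a difluoromethyl group sits on C4, which is double-bonded to O2. The step as drawn is `CC(C)(C)[C:5]1=[CH:3]C[CH:1]=[CH:8]1.FC(F)[CH:4]=[O:2]>>CC(C)(C)[C:5]1=[CH:8][C@@H:1]2C[C@H:3]1[O:2][C@H:4]2C(F)F`.

The step drawn here, read from left to right, is a hetero-Diels-Alder reaction of a diene with a heterodienophile.

Which bonds change? The new bonds are C1-C4 and C3-O2. C5-C3, C1-C8 and C4-O2 each drop to a single bond, and C8-C5 rises to a double bond. The transition state is exo, with a ring of six reacting atoms.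

How high should the barrier be, and how far downhill should the step run? The forecaster reasoned that a carbonyl partner without a catalyst would face a higher barrier than an activated alkene, because its carbon-oxygen pi bond was strong and polarised. It thought the fluorines would help but would leave that cost in place. The forecaster reasoned that the step would trade a carbon-oxygen pi bond and a carbon-carbon pi bond for two new sigma bonds in a bicyclic cage. It expected a downhill step, but one that would release less than an all-carbon case would.

What does the calculation say about the climb? Unless the sentence names something else, read every energy as electronic energy at ωB97M-V/def2-TZVP on geometries from B3LYP-D3(BJ)/def2-SVP in the gas phase and every barrier as measured from the separated molecules. The saddle point stands at a 14.3 kcal/mol barrier at ωB97M-V/def2-TZVP//B3LYP-D3(BJ)/def2-SVP in the gas phase, in electronic energy, above the separated molecules. The blind forecast of 22.0 kcal/mol for the barrier in electronic energy above the separated molecules at ωB97M-V/def2-TZVP//B3LYP-D3(BJ)/def2-SVP in the gas phase proved 7.7 kcal/mol too high.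

What becomes of that figure in other kinds of energy? With zero-point energy the calculation has a 16.5 kcal/mol barrier at ωB97M-V/def2-TZVP//B3LYP-D3(BJ)/def2-SVP in the gas phase, in electronic energy with zero-point energy, above the separated molecules. Enthalpy brings a 15.6 kcal/mol barrier at ωB97M-V/def2-TZVP//B3LYP-D3(BJ)/def2-SVP in the gas phase, in enthalpy, above the separated molecules.

The next measure of activation is the one that enters the rate of a step: the difference between saddle point and reactants at a given temperature and standard state, with thermal and entropic terms included. The free-energy count opens with a 29.9 kcal/mol barrier at ωB97M-V/def2-TZVP//B3LYP-D3(BJ)/def2-SVP in the gas phase, in free energy (harmonic, 1 atm), above the separated molecules. Handling the low modes differently brings a 30.6 kcal/mol barrier at ωB97M-V/def2-TZVP//B3LYP-D3(BJ)/def2-SVP in the gas phase, in free energy (low modes after Grimme, 1 atm), above the separated molecules. The other standard state gives a 28.0 kcal/mol barrier at ωB97M-V/def2-TZVP//B3LYP-D3(BJ)/def2-SVP in the gas phase, in free energy (harmonic, 1 M), above the separated molecules. Both changes at once give a 28.7 kcal/mol barrier at ωB97M-V/def2-TZVP//B3LYP-D3(BJ)/def2-SVP in the gas phase, in free energy (low modes after Grimme, 1 M), above the separated molecules.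

From where is the climb counted? From the complex, the calculation places a 19.4 kcal/mol barrier at ωB97M-V/def2-TZVP//B3LYP-D3(BJ)/def2-SVP in the gas phase, in electronic energy, above the complex of the two partners. The free-energy counterpart from that zero is a 22.3 kcal/mol barrier at ωB97M-V/def2-TZVP//B3LYP-D3(BJ)/def2-SVP in the gas phase, in free energy (low modes after Grimme, 1 M), above the complex of the two partners.

The gap between the two zeros has a figure of its own. Counted from the complex of the two partners the barrier in electronic energy at B3LYP-D3(BJ)/def2-SVP in the gas phase is 7.9 kcal/mol higher than counted from the separated molecules. One caution: in a basis of this size each partner borrows the other's basis functions once the two are close, which lowers the complex and the transition state by a few kcal/mol against the separated molecules (basis-set superposition).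

Where does the step lead? On the energy of the whole step: the blind forecast of -13.0 kcal/mol for the reaction energy in electronic energy between the separate, relaxed molecules of the two sides at ωB97M-V/def2-TZVP//B3LYP-D3(BJ)/def2-SVP in the gas phase proved 7.1 kcal/mol too high. The calculation finds a -20.1 kcal/mol reaction energy at ωB97M-V/def2-TZVP//B3LYP-D3(BJ)/def2-SVP in the gas phase, in electronic energy, between the separate, relaxed molecules of the two sides. The path shows a -14.9 kcal/mol reaction energy at ωB97M-V/def2-TZVP//B3LYP-D3(BJ)/def2-SVP in the gas phase, in electronic energy, between the minima at the two ends of the path. The step also has a -10.6 kcal/mol reaction energy at B3LYP-D3(BJ)/def2-SVP in the gas phase, in electronic energy, between the minima at the two ends of the path.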